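`Brc1ccc([C:5]#[N+:1][N-:8][C:2](c2ccccc2)=[O:3])cc1`

Today we have one position to watch, the group on C5, and twelve groups tried there: 4-bromophenyl, 3-fluorophenyl, 3-nitrophenyl, 2-furyl, 3-furyl, 3-cyanophenyl, acetoxymethyl, 3,5-difluorophenyl, 4-(trifluoromethyl)phenyl, 4-fluorophenyl, 4-pyridyl and 4-nitrophenyl. Take the first as your model: `Brc1ccc([C:5]#[N+:1][N-:8][C:2](c2ccccc2)=[O:3])cc1>>Brc1ccc(-[c:5]2[o:3][c:2](-c3ccccc3)[n:8][n:1]2)cc1`.

What do all twelve share? In each reactant you can draw a chain. C2 carries a phenyl ring and a double bond to O3, N8 bears a formal minus charge, and N1 bears a formal plus charge and is triple-bonded to C5. C5-O3 is the one new bond, and it closes the ring. No bond breaks as drawn. The product has a ring of five atoms: two carbons, two nitrogens and one oxygen, with a phenyl ring on one carbon and the varied group on the other.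

What differs, and where does it stand? The varied group hangs directly on C5, the carbon that takes up O3, and the phenyl ring on C2 is the same throughout. Now sort the members as drawn. In 4-bromophenyl, 4-fluorophenyl, 4-(trifluoromethyl)phenyl and 4-nitrophenyl the substituent stands across the benzene ring from the carbon joined to C5. In 3-fluorophenyl, 3-nitrophenyl and 3-cyanophenyl it stands two ring bonds from that carbon, and 3,5-difluorophenyl carries a fluorine at both such places. In 2-furyl, 3-furyl and 4-pyridyl the ring on C5 itself holds a heteroatom: oxygen beside the attachment carbon in 2-furyl, oxygen two ring bonds from it in 3-furyl, nitrogen across the ring in 4-pyridyl. Acetoxymethyl stands alone: a methylene links C5 to the ester oxygen, and no ring is attached to C5.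

How high is the barrier, and does the group on C5 move it? Energies are given in electronic energy at ωB97M-V/def2-TZVP//B3LYP-D3(BJ)/def2-SVP in the gas phase, unless something else is named, and a barrier is counted from the reactant at its lowest located minimum.

Put a bromine beside a fluorine first: the barrier in electronic energy above the reactant at its lowest located minimum at ωB97M-V/def2-TZVP//B3LYP-D3(BJ)/def2-SVP in the gas phase for the 4-bromophenyl member, 4.9 kcal/mol, and that for the 3-fluorophenyl member, 5.1 kcal/mol, are about the same. Now a nitro group against a furyl ring: the barrier in electronic energy above the reactant at its lowest located minimum at ωB97M-V/def2-TZVP//B3LYP-D3(BJ)/def2-SVP in the gas phase for the 3-nitrophenyl member, 4.8 kcal/mol, is higher than that for the 2-furyl member, 3.6 kcal/mol. Next comes the other furyl ring, set beside the cyano group: the barrier in electronic energy above the reactant at its lowest located minimum at ωB97M-V/def2-TZVP//B3LYP-D3(BJ)/def2-SVP in the gas phase for the 3-furyl member, 4.5 kcal/mol, and that for the 3-cyanophenyl member, 5.0 kcal/mol, are about the same. Then the ester chain meets the two fluorines: the barrier in electronic energy above the reactant at its lowest located minimum at ωB97M-V/def2-TZVP//B3LYP-D3(BJ)/def2-SVP in the gas phase for the acetoxymethyl member, 4.7 kcal/mol, and that for the 3,5-difluorophenyl member, 4.9 kcal/mol, are about the same. Two fluorine-bearing groups at the same ring place come next: the barrier in electronic energy above the reactant at its lowest located minimum at ωB97M-V/def2-TZVP//B3LYP-D3(BJ)/def2-SVP in the gas phase for the 4-(trifluoromethyl)phenyl member, 4.9 kcal/mol, and that for the 4-fluorophenyl member, 5.0 kcal/mol, are about the same. The last pair has nitrogen in both groups: the barrier in electronic energy above the reactant at its lowest located minimum at ωB97M-V/def2-TZVP//B3LYP-D3(BJ)/def2-SVP in the gas phase for the 4-pyridyl member, 4.9 kcal/mol, and that for the 4-nitrophenyl member, 4.7 kcal/mol, are about the same. Across all twelve, the calculation gives a range of 1.5 kcal/mol between the lowest and the highest value of the barrier in electronic energy above the reactant at its lowest located minimum at ωB97M-V/def2-TZVP//B3LYP-D3(BJ)/def2-SVP in the gas phase in the series.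

How much of the new bond exists at the transition state? The bond orders are of Wiberg's kind, in the IAO basis, at B3LYP-D3(BJ)/def2-SVP. Take the furyl ring again: C5-O3 has covered 16% of the way to its product bond order at the transition state of the 2-furyl member. Now the ester chain: C5-O3 has covered 15% of the way to its product bond order at the transition state of the acetoxymethyl member. For the whole set, the transition state is early in all twelve members.

And what of the two sides of the reaction? Return to the pair with the nitro group and the furyl ring, and you meet a reaction energy for the 2-furyl member of -41.0 kcal/mol in electronic energy between the separate, relaxed molecules of the two sides at ωB97M-V/def2-TZVP//B3LYP-D3(BJ)/def2-SVP in the gas phase. Beside it stands a reaction energy for the 3-nitrophenyl member of -42.9 kcal/mol in electronic energy between the separate, relaxed molecules of the two sides at ωB97M-V/def2-TZVP//B3LYP-D3(BJ)/def2-SVP in the gas phase.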